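`CO[c:1]1o[cH:6][cH:3][cH:4]1.C1COC([CH:7]=[O:8])O1`

How does the barrier of this ring-forming reaction change when the group on C1 is swapped?

Let us begin at that position. C1 is the ring carbon that carries the group that varies, and four groups are tried on it: methoxy, bromo, methylthio and chloro. Take the methoxy member as drawn, `CO[c:1]1o[cH:6][cH:3][cH:4]1.C1COC([CH:7]=[O:8])O1>>CO[C@:1]12O[C@H:6]([CH:3]=[CH:4]1)[O:8][C@H:7]2C1OCCO1`. On the left stand two molecules, `CO[c:1]1[cH:4][cH:3][cH:6]o1` and `[O:8]=[CH:7]C1OCCO1`. The first has a five-membered ring of four carbons and one oxygen. C1 and C6 are the two carbons bonded to the ring oxygen, and C3 and C4 complete the ring between them, with C4 joined to C1 and C3 joined to C6. The second molecule has a carbonyl group, C7 double-bonded to O8, and C7 is attached to a separate five-membered ring with two oxygens, which passes into the product unchanged.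

What has to happen? Two bonds form, C1-C7 and C6-O8. The carbonyl carbon goes to C1 and the carbonyl oxygen goes to C6. At the transition state of each member, the reacting atoms form a ring of six atoms. In the product, C7-O8 drops to a single bond, C1-C4 and C3-C6 drop to single bonds, and C4-C3 rises to a double bond. The ring oxygen stays on C1 and C6 and ends as a bridge between them.

Now, what differs? The carbonyl molecule is the same in all four members, and the ring molecule changes: `Br[c:1]1[cH:4][cH:3][cH:6]o1` in the bromo member, `CS[c:1]1[cH:4][cH:3][cH:6]o1` in the methylthio member, `Cl[c:1]1[cH:4][cH:3][cH:6]o1` in the chloro member. The group sits directly on C1, a carbon that takes up a new bond, while C6 carries a hydrogen. As drawn, the members fall into two pairs. Methoxy and methylthio join C1 through oxygen or sulfur, and that atom bears a methyl group. Bromo and chloro are single halogen atoms on C1.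

Two questions stand open: how high is the barrier in each member, and what else changes from member to member along with it? For the first we need a convention: unless something else is named, barriers are counted from the separated molecules and given in electronic energy, in the gas phase, at ωB97M-V/def2-TZVP//B3LYP-D3(BJ)/def2-SVP. Each member's transition state is the exo one; the endo paths are not compared here. Begin with two neighbours. The barrier in electronic energy above the separated molecules at ωB97M-V/def2-TZVP//B3LYP-D3(BJ)/def2-SVP in the gas phase for the methoxy member, 21.6 kcal/mol, and that for the bromo member, 20.9 kcal/mol, are about the same. Keeping the bromo member as the reference, the barrier in electronic energy above the separated molecules at ωB97M-V/def2-TZVP//B3LYP-D3(BJ)/def2-SVP in the gas phase for the bromo member, 20.9 kcal/mol, is lower than that for the methylthio member, 22.1 kcal/mol. The remaining group comes in with a 21.1 kcal/mol barrier in electronic energy above the separated molecules at ωB97M-V/def2-TZVP//B3LYP-D3(BJ)/def2-SVP in the gas phase for the chloro member. Across the four, the calculation finds a range of 1.2 kcal/mol between the lowest and the highest value of the barrier in electronic energy above the separated molecules at ωB97M-V/def2-TZVP//B3LYP-D3(BJ)/def2-SVP in the gas phase in the series. Beside it stands a range of 0.6 kcal/mol between the lowest and the highest value of the barrier in electronic energy above the separated molecules at B3LYP-D3(BJ)/def2-SVP in the gas phase in the series.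

Which other quantity changes from member to member? Take the reaction energy first. In rising order of the reaction energy in electronic energy between the separate, relaxed molecules of the two sides at ωB97M-V/def2-TZVP//B3LYP-D3(BJ)/def2-SVP in the gas phase: the methoxy member, -4.8 kcal/mol, and the bromo member, -3.9 kcal/mol, and the chloro member, -3.8 kcal/mol, about the same; the methylthio member, -1.3 kcal/mol.

Now to the new bonds at the saddle point. Bond orders are Wiberg bond orders in the IAO basis, at B3LYP-D3(BJ)/def2-SVP. Where on the path does that saddle point stand? The transition state is central in all four members. How long are the two new bonds there? The optimised structures have C1-C7 at 1.90 Å and C6-O8 at 2.01 Å at the transition state of the methoxy member, and C1-C7 at 1.90 Å and C6-O8 at 2.03 Å at the transition state of the bromo member. Beside them stand C1-C7 at 1.90 Å and C6-O8 at 1.99 Å at the transition state of the methylthio member, and C1-C7 at 1.90 Å and C6-O8 at 2.03 Å at the transition state of the chloro member.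

How far has each new bond come? C1-C7 has covered 60% of the way to its product bond order at the transition state of the methoxy member, and C6-O8 has covered 40% of the way to its product bond order. Turning to the halogens, at the transition state of the bromo member, C6-O8 is less advanced than C1-C7. C1-C7 is further along than C6-O8 at the transition state of the chloro member. That leaves the methylthio member. C1-C7 has covered 61% of the way to its product bond order at the transition state of the methylthio member, and C6-O8 has covered 42% of the way to its product bond order.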